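What has to happen to the bonds in `C=[C:5](N)[CH:1](C)[C:6](=O)[O:4]C>>C[CH:1]=[C:6]=O.C=[C:5](N)[O:4]C`, and how high is the barrier of this step in two kinds of calculation?

C5-O4 has to be made, and C1-C5 and C6-O4 have to be broken. The steps classed with this one are steps that start from one molecule, taken from two public data sets and computed anew; they share one pattern of bonds with it: a carbon-oxygen bond forms, a carbon-carbon bond breaks, a carbon-oxygen bond breaks and a carbon-carbon single bond becomes a double bond. In the steps of one class the same bonds change and the same ones share an atom; the members have at most 10 non-hydrogen atoms.

Take the reactant atom by atom. C6 is the carbonyl carbon of a methyl ester: it bears a doubly bonded oxygen and the ester oxygen O4, and O4 carries the methyl group. C1, next to it, bears one hydrogen and a methyl group. C5, the other neighbour of C1, is an alkene carbon: it bears an amino group and a double bond to a methylene end. At the saddle point the reacting atoms C1, C5, O4 and C6 form a ring of four atoms. One molecule gives two. C1-C6 rises to a double bond, and the new `C[CH:1]=[C:6]=O` is a ketene: C6 has double bonds to C1 and to its oxygen, and C1 bears a methyl group and a hydrogen. In the other product, `C=[C:5](N)[O:4]C`, the new C5-O4 bond puts a methoxy group on C5, beside the amino group and the methylene end.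

Counted from the minimum at the reactant end of the path: electronic energies, gas phase, geometries from B3LYP-D3(BJ)/def2-SVP throughout. At B3LYP-D3(BJ)/def2-SVP this step's barrier is 91.2 kcal/mol, at ωB97M-V/def2-TZVP 96.8 kcal/mol: a move by +5.6 kcal/mol. The class's own record, 343 steps computed alike: a median move of +3.6 kcal/mol, eight of ten from +0.9 kcal/mol to +6.6 kcal/mol: this step lies inside that span. For a next step of this class computed alike, add the class's median to its barrier at B3LYP-D3(BJ)/def2-SVP and allow 3.0 kcal/mol either way for the barrier at ωB97M-V/def2-TZVP: in the class itself that held for eight of ten or more of the steps. Left as it stands, this step's 91.2 kcal/mol at B3LYP-D3(BJ)/def2-SVP lies 5.6 kcal/mol from its barrier at ωB97M-V/def2-TZVP; once the median is added the distance is 2.0 kcal/mol (the sum: 94.8 kcal/mol): within the allowance. This step is itself among the 343 steps counted.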